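Question: for the step `C/[N:9]=[N+:4](/[O-:3])[CH2:7]O>>C/[N:9]=[N:4]/[O:3][CH2:7]O`, which bonds change, and how does its barrier differ between two calculations on the same geometries and among steps of its class?

In the reactant `C/[N:9]=[N+:4](/[O-:3])[CH2:7]O`, N4 carries a formal positive charge and three neighbours: O3, which has a formal negative charge and no other bond; C7; and N9, joined to N4 by a double bond.

In this step, as in every member of its class, a carbon-oxygen bond forms and a carbon-nitrogen bond breaks; the members are steps that start from one molecule, all from a public data set and recomputed here.

The sorting looks at the changing bonds and at which of them share an atom, at nothing beyond in the molecule; the members hold up to 10 non-hydrogen atoms.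

C7 is a methylene carbon and also bears a hydroxyl group, so a hydroxymethyl group sits on N4. N9 bears a methyl group. O3 and C7 are both neighbours of N4 and are unbonded to each other in the reactant. The hydroxymethyl group shifts by one atom, from nitrogen to oxygen: C7-N4 breaks and C7-O3 forms in the same step. At the saddle point C7, O3 and N4 form a three-membered ring, and N9 lies outside it. The product `C/[N:9]=[N:4]/[O:3][CH2:7]O` has a new carbon-oxygen bond and no formal charges: O3 bears C7 and N4, N4 has the two neighbours O3 and N9, and C7 bears two oxygens, O3 and the hydroxyl oxygen.

The geometries come from B3LYP-D3(BJ)/def2-SVP; the barriers, electronic energies in the gas phase, count from the minimum at the reactant end of the path.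

-3.5 kcal/mol: by so much this step's barrier moves from M06-2X/def2-TZVP, 52.5 kcal/mol, to ωB97M-V/def2-TZVP, 49.0 kcal/mol.

That move has a median of -2.1 kcal/mol in its class (145 steps computed alike) and runs from -3.2 kcal/mol to +0.1 kcal/mol in eight of ten: this step lies under the lower end of that span.

Here the allowance outweighs the class's median move, -2.1 kcal/mol; what carries over to a next step computed alike is the barrier at M06-2X/def2-TZVP plus the class's median, with an allowance of 2.2 kcal/mol, as an estimate of the barrier at ωB97M-V/def2-TZVP: the sum lay that near in eight of ten or more of the steps counted.

With nothing added this step's barriers at M06-2X/def2-TZVP and at ωB97M-V/def2-TZVP lie 3.5 kcal/mol apart; the sum with the median, 50.4 kcal/mol, is 1.4 kcal/mol off, within the allowance; the allowance is the greater distance from the median to an end of the span, so a step past the end nearer the median may still lie within it.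

This step belongs to the 145 steps counted.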